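In the reactant `C/[N:2]=[C:7](\C)[N:3]=[C:4](N)N` the chain runs from N2 through C7 and N3 to C4. N2 carries a methyl group and is drawn with a double bond to C7, which bears a second methyl group. N3 links C7 to C4, and C4 carries two amino groups and is drawn with a double bond to N3. In the product `C[N:2]1[C:4](N)(N)[N:3]=[C:7]1C` the two chain ends are joined. The one new bond is C4-N2, which forms and closes the ring. The drawn structures show three further changes. C4-N3 drops to a single bond. C7-N3 rises to a double bond. C7-N2 drops to a single bond. C4 ends with four single bonds, two of them to the amino groups and two to ring nitrogen atoms. At the saddle point the reacting atoms N2, C7, N3 and C4 form a ring of four atoms. The saddle point and the minima on both sides of it were optimised at one level, and each other level enters as a single point on those geometries. Two questions are open. How high is the climb from the open chain to this saddle point? How does the number move when the level is changed on the same set of geometries? For the energies a convention is needed: the level is B3LYP-D3(BJ)/def2-SVP in the gas phase and the energies are given in electronic energy, unless something else is named; a barrier is counted from the minimum at the reactant end of the path. For the ring closure the calculation gives the following barriers: on the geometries optimised at B3LYP-D3(BJ)/def2-SVP, the saddle point's and those of the minima on both sides, the barrier in electronic energy above the minimum at the reactant end of the path in the gas phase comes to 39.2 kcal/mol at B3LYP-D3(BJ)/def2-SVP, 37.5 kcal/mol at M06-2X/def2-TZVP and 35.5 kcal/mol at ωB97M-V/def2-TZVP. The energy of the closed product against the open chain is the next quantity. At the geometry's own level the calculation gives a reaction energy in electronic energy between the minima at the two ends of the path at B3LYP-D3(BJ)/def2-SVP in the gas phase that comes to 35.9 kcal/mol. The next level yields a reaction energy in electronic energy between the minima at the two ends of the path at M06-2X/def2-TZVP//B3LYP-D3(BJ)/def2-SVP in the gas phase that comes to 30.8 kcal/mol. The remaining level yields a reaction energy in electronic energy between the minima at the two ends of the path at ωB97M-V/def2-TZVP//B3LYP-D3(BJ)/def2-SVP in the gas phase that comes to 29.0 kcal/mol. The shifts of the barrier are taken in the same order of levels. Set against B3LYP-D3(BJ)/def2-SVP, M06-2X/def2-TZVP//B3LYP-D3(BJ)/def2-SVP lowers the barrier, counted from the minimum at the reactant end of the path, by 1.7 kcal/mol, both in electronic energy in the gas phase. Set against B3LYP-D3(BJ)/def2-SVP, ωB97M-V/def2-TZVP//B3LYP-D3(BJ)/def2-SVP lowers the barrier, counted from the minimum at the reactant end of the path, by 3.7 kcal/mol, both in electronic energy in the gas phase.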